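I look at the drawing before anything else. The dipole is `C[C:6]#[N+:5][N-:4]c1ccccc1`. C6 carries a methyl group. N4 carries a phenyl ring. N5 sits between them and carries no group. As drawn, N5 has the formal plus charge and N4 the formal minus charge. This partner stays the same in all six members.

The other partner is a terminal alkyne. In the chloro member it is `Cl[C:9]#[CH:1]`. C1 carries one hydrogen. C9 carries the chlorine, and the group on C9 is what varies.

Now I write out the reaction: `C[C:6]#[N+:5][N-:4]c1ccccc1.Cl[C:9]#[CH:1]>>C[c:6]1[n:5][n:4](-c2ccccc2)[c:9](Cl)[cH:1]1`. Two bonds form, C6-C1 and N4-C9. The same two bonds form in every member. The product `C[c:6]1[cH:1][c:9](Cl)[n:4](-c2ccccc2)[n:5]1` holds a new five-membered ring with two nitrogens side by side. In the product C9 is bound to N4, so the varied group stands next to the phenyl-bearing nitrogen. C6 keeps its methyl group, and C1 keeps its hydrogen.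

So the change sits directly on a reacting atom. I sort the six by the atom bound to C9, and I get three pairs. In the chloro member and the bromo member a halogen sits there; the bromo partner is `[CH:1]#[C:9]Br`. In the methoxy member and the methylthio member the atom on C9 is oxygen or sulfur, and it carries a methyl group. Those partners are `[CH:1]#[C:9]OC` and `[CH:1]#[C:9]SC`. In the methyl member and the hydroxymethyl member a carbon sits on C9. Those partners are `C#CC` and `C#CCO`. In the hydroxymethyl member that carbon bears a hydroxyl group.

What would a forecaster expect from these drawings alone? The forecaster reasoned that the dipole would be the electron-rich partner. It reasoned that the filled orbital of the dipole would meet the empty orbital of the alkyne. The forecaster argued that C6 would attack C1 as the electrophilic carbon. Groups that lower the empty orbital should therefore lower the barrier. Lone-pair donors on C9 should push electron density onto C1 and raise the barrier. The forecaster expected the halogens to be the favourable case. Both should withdraw electrons inductively and polarize the triple bond. The forecaster mistakenly judged that bromine would do this a little better than chlorine, which is in fact the more electronegative of the two. The bromo member was expected to sit lowest and the chloro member next. The two alkyl-type groups should be nearly neutral. The forecaster thought that methyl would be a weak donor. The hydroxymethyl group should withdraw mildly and edge below methyl. Its hydroxyl might lean toward the charge developing on the dipole nitrogen. The forecaster judged that the methylthio group should raise the barrier moderately. Sulfur should donate less strongly than oxygen. The methoxy group was expected to be the strongest donor and to give the highest barrier.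

Now I need numbers. How high are the six barriers? Unless the sentence names something else, read every energy as electronic energy at ωB97M-V/def2-TZVP on geometries from B3LYP-D3(BJ)/def2-SVP in the gas phase and every barrier as measured from the separated molecules. The blind forecast that the barriers would rise in the order the bromo member, the chloro member, the hydroxymethyl member, the methyl member, the methylthio member and the methoxy member does not hold: in rising order of the barrier in electronic energy above the separated molecules at ωB97M-V/def2-TZVP//B3LYP-D3(BJ)/def2-SVP in the gas phase: the hydroxymethyl member, 2.0 kcal/mol; the methylthio member, 5.3 kcal/mol; the methoxy member, 6.8 kcal/mol, and the bromo member, 7.1 kcal/mol, and the methyl member, 7.2 kcal/mol, and the chloro member, 7.4 kcal/mol, about the same. The whole series spans a range of 5.4 kcal/mol between the lowest and the highest value of the barrier in electronic energy above the separated molecules at ωB97M-V/def2-TZVP//B3LYP-D3(BJ)/def2-SVP in the gas phase in the series.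

Next I ask what else changes from member to member. I take one quantity at a time. The reaction energy comes up now. In rising order of the reaction energy in electronic energy between the separate, relaxed molecules of the two sides at ωB97M-V/def2-TZVP//B3LYP-D3(BJ)/def2-SVP in the gas phase: the methoxy member, -116.8 kcal/mol; the chloro member, -112.8 kcal/mol, and the bromo member, -112.1 kcal/mol, about the same; the hydroxymethyl member, -111.0 kcal/mol; the methylthio member, -107.9 kcal/mol, and the methyl member, -107.6 kcal/mol, about the same. Does the reaction energy go along with the barrier here?

Among the six members, in six of the eight pairs that differ in both, the lower barrier in electronic energy above the separated molecules at ωB97M-V/def2-TZVP//B3LYP-D3(BJ)/def2-SVP in the gas phase goes with the higher reaction energy between the separate, relaxed molecules of the two sides, in the other two with the lower; in one further pair the barrier differs though the reaction energy does not.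

Now the distances at the saddle point. I begin with C6-C1, the bond that reaches the carbon carrying hydrogen. In rising order of the length of C6-C1 at the transition state: the hydroxymethyl member, 2.21 Å; the methylthio member, 2.26 Å, and the methyl member, 2.27 Å, about the same; the bromo member, 2.33 Å, and the chloro member, 2.34 Å, about the same; the methoxy member, 2.41 Å. Does the C6-C1 distance go along with the barrier here?

Among the six members, in every pair that differs in both, the lower barrier in electronic energy above the separated molecules at ωB97M-V/def2-TZVP//B3LYP-D3(BJ)/def2-SVP in the gas phase goes with the shorter C6-C1 distance at the transition state; in one further pair the barrier differs though that distance does not.

Now N4-C9, the other new bond, on the carbon that carries the varied group. Here I have N4-C9 at 2.54 Å at the transition state of the chloro member, N4-C9 at 2.41 Å at the transition state of the methoxy member and N4-C9 at 2.68 Å at the transition state of the hydroxymethyl member. The remaining three give N4-C9 at 2.66 Å at the transition state of the methylthio member, N4-C9 at 2.58 Å at the transition state of the bromo member and N4-C9 at 2.61 Å at the transition state of the methyl member. Does the N4-C9 distance go along with the barrier here?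

Among the six members, in every pair that differs in both, the lower barrier in electronic energy above the separated molecules at ωB97M-V/def2-TZVP//B3LYP-D3(BJ)/def2-SVP in the gas phase goes with the longer N4-C9 distance at the transition state; in one further pair the barrier differs though that distance does not.

Bond orders come next. The bond orders are of Wiberg's kind, in the IAO basis, at B3LYP-D3(BJ)/def2-SVP. I start with the position of the saddle point on the path. The transition state is early in all six members. I check two members by number. On average the two forming bonds stand at 13% of their change in bond order at the transition state of the methoxy member. On average the two forming bonds stand at 15% of their change in bond order at the transition state of the hydroxymethyl member. How evenly do the two bonds change across the six? In rising order of the synchronicity at the transition state: the hydroxymethyl member, 0.70, and the methylthio member, 0.71, about the same; the methyl member, 0.77; the bromo member, 0.83, and the chloro member, 0.85, about the same; the methoxy member, 0.94. I stay with the methoxy member for a moment. C6-C1 and N4-C9 are about equally far along at the transition state of the methoxy member. I put the same question to the chloro member. At the transition state of the chloro member, C6-C1 and N4-C9 are about equally far along.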